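How high is the barrier of this step, and what does that number mean when several different values get quoted?

Start with the drawing: `FC(F)(F)OC[C:2]#[CH:5].Cl[B:4](Cl)[Cl:9]>>FC(F)(F)OC/[C:2](=[CH:5]/[Cl:9])[B:4](Cl)Cl`. C2 is the internal alkyne carbon and carries the methylene group, whose oxygen bears the trifluoromethyl group. C5 is the terminal alkyne carbon and carries one hydrogen. B4 carries three chlorines, and Cl9 is one of them. The bonds C2-B4 and C5-Cl9 form, and B4-Cl9 breaks.

The step drawn here, read from left to right, is a haloboration of an alkyne, boron and the halogen adding to one side over four centres.

From the structures one would expect an easy step, because boron trichloride is a very strong Lewis acid. The forecaster reasoned that the four-centre arrangement is well organised and needs no charge separation. The oxygen group should make the alkyne a weaker partner for boron and should raise the barrier slightly. For the overall energy, the forecaster reasoned that one boron-chlorine bond and the weaker alkyne pi bond are traded for a strong carbon-boron bond and a vinylic carbon-chlorine bond. That exchange, with a conjugated product, should be clearly downhill.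

Before any value, we need the ground rules: the level is ωB97M-V/def2-TZVP//B3LYP-D3(BJ)/def2-SVP in the gas phase and the energies are given in electronic energy, unless something else is named; a barrier is counted from the separated molecules. For this saddle point the calculation gives a barrier in electronic energy above the separated molecules at ωB97M-V/def2-TZVP//B3LYP-D3(BJ)/def2-SVP in the gas phase that comes to 17.0 kcal/mol. The blind forecast of 13.0 kcal/mol for the barrier in electronic energy above the separated molecules at ωB97M-V/def2-TZVP//B3LYP-D3(BJ)/def2-SVP in the gas phase was 4.0 kcal/mol too low.

Now ask where the count begins. The two partners can first settle into a complex, and that gives a second starting point. From there the calculation yields a barrier in electronic energy above the complex of the two partners at ωB97M-V/def2-TZVP//B3LYP-D3(BJ)/def2-SVP in the gas phase that comes to 20.7 kcal/mol. Counted from the complex of the two partners the barrier in electronic energy at B3LYP-D3(BJ)/def2-SVP in the gas phase is 6.0 kcal/mol higher than counted from the separated molecules. Keep basis-set superposition in mind: with a double-zeta basis, partners that sit close use each other's basis functions, so the complex and the saddle point both come out a few kcal/mol too low relative to the separated molecules.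

Next comes the method, with the structures left as they are. On the geometries optimised at B3LYP-D3(BJ)/def2-SVP, the saddle point's and those of the minima on both sides, the barrier in electronic energy above the separated molecules in the gas phase comes to 12.5 kcal/mol at B3LYP-D3(BJ)/def2-SVP, 17.2 kcal/mol at B3LYP-D3(BJ)/def2-TZVP, 19.3 kcal/mol at M06-2X/def2-TZVP, 14.8 kcal/mol at ωB97X-D/def2-SVP and 17.0 kcal/mol at ωB97M-V/def2-TZVP. Set against B3LYP-D3(BJ)/def2-SVP, B3LYP-D3(BJ)/def2-TZVP//B3LYP-D3(BJ)/def2-SVP raises the barrier, counted from the separated molecules, by 4.7 kcal/mol, both in electronic energy in the gas phase. In the same comparison, set against B3LYP-D3(BJ)/def2-SVP, M06-2X/def2-TZVP//B3LYP-D3(BJ)/def2-SVP raises the barrier, counted from the separated molecules, by 6.8 kcal/mol, both in electronic energy in the gas phase. Last in this row, set against B3LYP-D3(BJ)/def2-SVP, ωB97X-D/def2-SVP//B3LYP-D3(BJ)/def2-SVP raises the barrier, counted from the separated molecules, by 2.3 kcal/mol, both in electronic energy in the gas phase.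

The surrounding medium is the final thing to vary. Going from the gas phase to a conductor-like polarizable continuum model of acetonitrile at B3LYP-D3(BJ)/def2-SVP, in electronic energy, lowers the barrier, counted from the separated molecules, by 2.1 kcal/mol, and going from the gas phase to the SMD (solvation model based on density) continuum model of acetonitrile at B3LYP-D3(BJ)/def2-SVP, in electronic energy, lowers the barrier, counted from the separated molecules, by 2.4 kcal/mol. Going from the gas phase to a conductor-like polarizable continuum model of toluene at B3LYP-D3(BJ)/def2-SVP, in electronic energy, lowers the barrier, counted from the separated molecules, by 1.1 kcal/mol, and going from the gas phase to the SMD (solvation model based on density) continuum model of toluene at B3LYP-D3(BJ)/def2-SVP, in electronic energy, moves the barrier, counted from the separated molecules, by 0.9 kcal/mol, which counts as about the same.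

That leaves the place where the step leads. The path ends with a reaction energy of -15.0 kcal/mol in electronic energy between the minima at the two ends of the path at ωB97M-V/def2-TZVP//B3LYP-D3(BJ)/def2-SVP in the gas phase. The geometry's method gives a reaction energy of -16.6 kcal/mol in electronic energy between the minima at the two ends of the path at B3LYP-D3(BJ)/def2-SVP in the gas phase. The separate molecules show a reaction energy of -19.1 kcal/mol in electronic energy between the separate, relaxed molecules of the two sides at ωB97M-V/def2-TZVP//B3LYP-D3(BJ)/def2-SVP in the gas phase. The blind forecast of -31.0 kcal/mol for the reaction energy in electronic energy between the separate, relaxed molecules of the two sides at ωB97M-V/def2-TZVP//B3LYP-D3(BJ)/def2-SVP in the gas phase was 11.9 kcal/mol too low.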